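Which carbon of the triple bond in `C#CCc1ccc(Cl)cc1` takes the sulfur of `CSO`? The answer starts from the labelled partners, `Clc1ccc(C[C:8]#[CH:3])cc1` and `C[S:9][OH:6]`. C3 is the terminal carbon of the triple bond and bears a hydrogen. C8 is its neighbour and is joined to a methylene group that leads to the chlorophenyl ring, so C8 is the substituted carbon of the pair. In the other partner, S9 holds a methyl group and O6, and O6 holds H6.

The sulfur can go to either carbon, and H6 then has to go to the carbon that remains. One path is drawn as `Clc1ccc(C[C:8]#[CH:3])cc1.C[S:9][OH:6]>>C[S@:9](/[CH:3]=[CH:8]/Cc1ccc(Cl)cc1)=[O:6]`. Here C3-S9 forms, C8-H6 forms and O6-H6 breaks, all in the same step. The other path is drawn as `Clc1ccc(C[C:8]#[CH:3])cc1.C[S:9][OH:6]>>C[S@@:9]([C:8](Cc1ccc(Cl)cc1)=[CH2:3])=[O:6]`. Here C8-S9 forms, C3-H6 forms and O6-H6 breaks, again in the same step. On both paths the triple bond between C3 and C8 becomes a double bond as drawn, and the link between sulfur and oxygen is drawn single in the partner and double in the product. Three questions are open. How far have the new bonds come at each transition state? How high is each barrier? What separates the two transition states?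

The bond orders are of Wiberg's kind, in the IAO basis, at B3LYP-D3(BJ)/def2-SVP. Take the path that joins S9 to C3. Its optimised transition state has C8-H6 at 1.45 Å and C3-S9 at 2.35 Å and O6-H6 at 1.16 Å at the transition state of the sulfur at less substituted carbon path. Of the two new bonds, C8-H6 has covered 37% of the way to its product bond order, and C3-S9 has covered 46% of the way to its product bond order.

Now take the path that joins S9 to C8. Its saddle point shows C3-H6 at 1.45 Å and C8-S9 at 2.37 Å and O6-H6 at 1.16 Å at the transition state of the sulfur at more substituted carbon path. Of its two new bonds, C3-H6 has covered 37% of the way to its product bond order, and C8-S9 has covered 46% of the way to its product bond order.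

Both paths start from the same two molecules, and the energies can now be set beside each other. The level is ωB97M-V/def2-TZVP//B3LYP-D3(BJ)/def2-SVP in the gas phase and the energies are given in electronic energy, unless something else is named; a barrier is counted from the separated molecules. How high is each barrier? In the calculation, from the sulfur at more substituted carbon path to the sulfur at less substituted carbon path the barrier in electronic energy above the separated molecules at ωB97M-V/def2-TZVP//B3LYP-D3(BJ)/def2-SVP in the gas phase goes up by 5.5 kcal/mol, from 10.6 kcal/mol to 16.1 kcal/mol. For the fork at the triple bond, the sulfur at more substituted carbon path is favoured over the sulfur at less substituted carbon path, of the paths computed.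

What, then, separates the two saddle points? Take the moving hydrogen. On one side, at the transition state of the sulfur at less substituted carbon path, O6-H6 and C8-H6 are about equally far along. On the other side, at the transition state of the sulfur at more substituted carbon path, O6-H6 and C3-H6 are about equally far along. Where does each transition state stand along its path? The transition state is central in both paths. And the bond that breaks on both paths? The two paths are about the same in the O6-H6 distance and the share of its change in bond order that O6-H6 has made, all at the transition state.

The products are `C[S@@](=O)/C=C/Cc1ccc(Cl)cc1` and `C=C(Cc1ccc(Cl)cc1)[S@](C)=O`, built from the same atoms joined in two different ways. For this pair, the reaction energy in electronic energy between the separate, relaxed molecules of the two sides at ωB97M-V/def2-TZVP//B3LYP-D3(BJ)/def2-SVP in the gas phase on the sulfur at more substituted carbon path, -31.9 kcal/mol, and that on the sulfur at less substituted carbon path, -31.9 kcal/mol, are about the same.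

A second pair of barriers comes from the method used for the geometries: the barrier in electronic energy above the separated molecules at B3LYP-D3(BJ)/def2-SVP in the gas phase on the sulfur at less substituted carbon path, 9.4 kcal/mol, is higher than that on the sulfur at more substituted carbon path, 4.3 kcal/mol.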